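`C/[N:1]=[C:2](\C1OCCO1)[O:3][c:9]1ccccc1>>C[N:1]([C:2](C1OCCO1)=[O:3])[c:9]1ccccc1`

`C/[N:1]=[C:2](\c1ccc(C#N)cc1)[O:3][c:9]1ccccc1>>C[N:1]([C:2](c1ccc(C#N)cc1)=[O:3])[c:9]1ccccc1`

The pair shown is made of two reactions of a single class: from left to right as drawn, a Chapman rearrangement each time.

Both reactions share one core on the left-hand side: N1 carries a methyl group and is double-bonded to C2, C2 is single-bonded to O3, and O3 carries a phenyl ring through its ring carbon C9. This core stands in the 1,3-dioxolan-2-yl member and in the 4-cyanophenyl member alike. On the right-hand side of each stands an amide, with a carbonyl at C2 and a tertiary nitrogen at N1. The right-hand side has a bond that the left-hand side lacks: C9-N1 forms, and the phenyl ring now sits on N1. C9-O3 is gone. Between the two sides, O3-C2 rises to a double bond and C2-N1 drops to a single bond.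

The one group that differs stands on C2. In the 1,3-dioxolan-2-yl member it is a five-membered ring of three carbons and two oxygens, bonded to C2 through the ring carbon between the two oxygens. In the 4-cyanophenyl member it is a benzene ring bonded to C2 through one ring carbon, with a cyano group on the ring carbon opposite. On both sides of each reaction the group is attached directly to C2, an atom whose bonds change, and its attaching carbon is next to that atom. The two ring oxygens of the one group and the cyano group of the other lie further off.

A difference of 1.0 kcal/mol or less is too close to call; above that, the lower reaction energy is the more negative or less positive one; both reaction energies are defined alike: the difference between the reactant and the product, each at its lowest located minimum, with the left-hand side subtracted; structures are not part of the comparison: reactants and products are the gas-phase ones in both media; only the medium changes; the reaction energies stay electronic and at B3LYP-D3(BJ)/def2-SVP.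

The 1,3-dioxolan-2-yl member has a reaction energy of -23.7 kcal/mol in the gas phase, the 4-cyanophenyl member one of -22.6 kcal/mol; the 1,3-dioxolan-2-yl member's reaction energy is the lower of the two, by 1.1 kcal/mol.

In a conductor-like polarizable continuum model of toluene the 1,3-dioxolan-2-yl member shows a reaction energy of -23.9 kcal/mol, the 4-cyanophenyl member one of -23.1 kcal/mol, 0.8 kcal/mol from each other: no lower member is named.

On paper, the 4-cyanophenyl member's reaction forwards and the 1,3-dioxolan-2-yl member's backwards add up to an exchange, whose energy is the 4-cyanophenyl member's reaction energy less the 1,3-dioxolan-2-yl member's.

The shifts from the gas phase to the conductor-like model of toluene are -0.2 kcal/mol (the 1,3-dioxolan-2-yl member) and -0.5 kcal/mol (the 4-cyanophenyl member); the difference reads +1.1 kcal/mol in the gas phase and +0.8 kcal/mol in the conductor-like model of toluene and so changes by 0.3 kcal/mol.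

In this class, where 178 pairs of 132 reactions are counted, one reaction energy shifts by 0.7 kcal/mol and a pair's difference by 0.2 kcal/mol (median sizes); in eight pairs out of ten the difference changes by 0.5 kcal/mol at most; ranking is possible in the gas phase for 67 pairs: in the conductor-like model of toluene the ranking comes out the same in 53, opposite in none, too close to call in 14; that count includes this pair.

For one more pair from the class, take the difference in the conductor-like model of toluene to be its value in the gas phase: within 0.5 kcal/mol of that value eight times out of ten; the ranking is kept in 53 of 67 ranked pairs; one reaction energy alone shifts by 0.7 kcal/mol in the median, at least double the 0.2 kcal/mol of a difference; the counts compare one setting with the other and give no verdict on the continuum model.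

In this pair the difference changes by 0.3 kcal/mol, within the rule's 0.5 kcal/mol; and a ranking is possible in the gas phase (the 1,3-dioxolan-2-yl member lower) but not in the conductor-like model of toluene.

How often such an estimate holds was counted on some computed cases of the class; for further cases it may hold less often.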